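`FC(F)(F)[C@@H:6]1[CH:8]=[CH:1][O:3]1>>FC(F)(F)/[CH:6]=[CH:8]\[CH:1]=[O:3]`

`C[Si](C)(C)[C@H:6]1[CH:8]=[CH:1][O:3]1>>C[Si](C)(C)/[CH:6]=[CH:8]\[CH:1]=[O:3]`

Taken from left to right as drawn, the one reaction is a four-electron ring opening of a 2H-oxete and so is the other.

Both reactions share one skeleton: each left-hand side is a four-membered ring of one oxygen and three carbon atoms, and each right-hand side is an open chain ending in a carbonyl group. In the ring, O3 is joined to C1 and C6, and C1 is double-bonded to C8. On the right-hand side the O3-C6 bond is gone, and the ring is open. O3-C1 rises to a double bond, C8-C6 rises to a double bond, and C1-C8 drops to a single bond. The one group that is changed is the substituent on C6: the trifluoromethyl member carries a trifluoromethyl group there, the trimethylsilyl member a trimethylsilyl group. On the left-hand side this group sits on C6, the ring atom that loses its bond to O3. On the right-hand side it sits on C6 again, at the end of the C8-C6 double bond.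

Right-hand side less left-hand side, taken between the reactant and the product, each at its lowest located minimum: that is either member's reaction energy; the four reaction energies are electronic energies, computed at B3LYP-D3(BJ)/def2-SVP; the four numbers rest on the structures optimised in the gas phase; reaction energies are ranked with their signs, the more negative being the lower, and not ranked at 1.0 kcal/mol or less apart. In the gas phase the trifluoromethyl member shows a reaction energy of -24.7 kcal/mol, the trimethylsilyl member one of -30.0 kcal/mol; the trimethylsilyl member's reaction energy is the lower of the two, by 5.3 kcal/mol. In a conductor-like polarizable continuum model of acetonitrile the reaction energy of the trifluoromethyl member is -25.5 kcal/mol and that of the trimethylsilyl member -29.9 kcal/mol; the trimethylsilyl member's reaction energy is the lower of the two, by 4.4 kcal/mol. Run the trimethylsilyl member's reaction forwards and the trifluoromethyl member's backwards, on paper: the energy of that exchange is the trimethylsilyl member's reaction energy less the trifluoromethyl member's. As the medium changes, the trifluoromethyl member's reaction energy shifts by -0.8 kcal/mol, the trimethylsilyl member's by +0.1 kcal/mol; the difference reads -5.3 kcal/mol in the gas phase and -4.4 kcal/mol in the conductor-like model of acetonitrile and so changes by 0.9 kcal/mol. For 368 pairs from 264 reactions of the class, signs aside, the median is 1.0 kcal/mol for a reaction energy's shift and 0.6 kcal/mol for a difference's change, and 1.1 kcal/mol bounds the change in eight pairs out of ten; a lower member can be named in the gas phase in 303 pairs: in the conductor-like model of acetonitrile the same member is lower in 289, the other in none, and the call is too close in 14; this pair was itself counted. If a further pair from the class is to be judged, the difference in the gas phase is kept as the estimate in the conductor-like model of acetonitrile, with 1.1 kcal/mol either way covering eight cases out of ten; the ranking is kept in 289 of 303 ranked pairs; for a single reaction energy the median shift is 1.0 kcal/mol, above the difference's 0.6 kcal/mol yet under two times that; whether the continuum model is right in itself, these counts do not say. Held against that rule, this pair's difference changes by 0.9 kcal/mol, within the rule's 1.1 kcal/mol; the trimethylsilyl member stays the lower member, in the gas phase and in the conductor-like model of acetonitrile.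

How often such an estimate holds was counted on some computed cases of the class; for further cases it may hold less often.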